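Student: In `Oc1c2n(ccn2)c2[C@@]3(c4ccccc4-c2n1)CCC[N:7]3CCC.[CH3:1][Br:8]>>CCC[N@+:7]1([CH3:1])CCC[C@@]12c1ccccc1-c1nc(O)c3nccn3c12.[Br-:8]`, which number do I quote as the barrier?

Tutor: Begin with the bonds: N7-C1 forms and C1-Br8 breaks. On the left stand the substrate, whose ring nitrogen N7 bears three carbons, and the bromomethane, whose C1 bears Br8. On the right N7 bears four carbons, C1 among them, and a positive formal charge, while Br8 stands apart as bromide.

What happens here is a substitution of halide by a tertiary amine.

One saddle point lies between these two sides, and it can be quoted as several numbers, so two questions come up. In which kind of energy is the barrier given? From which zero is it counted?

OrbMol v2 (a neural network potential) yielded coordinates and energies. To fix one convention, values are gas-phase electronic energy, counted from the isolated molecules, except where stated. On that count, the step has a barrier that comes to 26.1 kcal/mol above the isolated molecules, in electronic energy. The path began from a single starting conformer.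

Now take the first question and change the kind of energy. The treatment of low modes after Grimme places each vibration's entropy between that of a harmonic oscillator and that of a free rotor, the softer the vibration the closer to the rotor, while zero-point energy and enthalpy stay harmonic. With that treatment in place, free energy (1 atm, 298 K, Grimme's treatment of low modes) instead of electronic energy raises the barrier from the separated molecules by 14.7 kcal/mol. The same saddle point then carries a barrier that comes to 40.8 kcal/mol above the separated molecules, in free energy.

Now the second question. Two partners offer two zeros: the separate molecules, or the minimum that the two form as one assembly. Returning to electronic energy, the saddle point has a barrier that comes to 31.3 kcal/mol above the complex of the two partners, in electronic energy. The electronic barrier is 5.2 kcal/mol higher from the two partners' complex than from the isolated molecules. In free energy, the same saddle point has a barrier that comes to 34.4 kcal/mol above the complex of the two partners, in free energy. The potential was trained to match ωB97M-V/def2-TZVPD.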